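On seeing `N#CC[N:3]=[N+:5]=[N-:4].c1cncc(C[C:6]#[CH:1])c1>>N#CC[n:3]1[n:5][n:4][cH:1][c:6]1Cc1cccnc1`, the forecaster thought of the azide group adding across the triple bond to build a five-membered ring.

The step drawn here, read from left to right, is a 1,3-dipolar cycloaddition of an azide to an alkyne.

Partner A is `N#CC[N:3]=[N+:5]=[N-:4]`, which bears N3, N4 and N5, and partner B is `[CH:1]#[C:6]Cc1cccnc1`, which bears C1 and C6.

I take the drawing apart before anything else. N3 bears the cyanomethyl group. N5 is the middle nitrogen of the chain, and N4 is its free end. C1 is the alkyne carbon with the hydrogen on it. C6 is the inner alkyne carbon, and it bears a methylene group linked to a pyridine ring. Two bonds form: N3-C6 and N4-C1. That pairing puts the two substituents on neighbouring ring atoms.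

Now the forecaster's reasoning, from structures alone. The forecaster reasoned that the alkyne would be a poor partner. It reasoned that this propargyl-type system had no activating conjugation. It thought the azide would have to bend considerably. The forecaster judged that the cyano group would pull electron density from the dipole and would not make it a good acceptor. The forecaster concluded that the step should be slow. It expected the neighbouring groups at N3 and C6 to add to the barrier.

Then the forming bonds. The forecaster expected N4-C1 to be the shorter of the two, at the open terminal carbon. It thought the adjacent substituents would hold N3-C6 longer. The forecaster pictured both distances as much longer than the ring bonds of the product. It concluded that the transition state should be early.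

That ends the forecast. I turn to the calculation and take one question at a time.

What kind of path is it? The path has a single stage. The saddle point on it has a single imaginary frequency of 410i cm-1.

I start with the substituted end. The optimised structure has an N3-C6 distance of 2.28 Å at the transition state, and the forecast of 2.30 Å for N3-C6 proved 0.02 Å too long, which counts as a hit.

Next I go to the terminal end, which stands at an N4-C1 distance of 2.08 Å. The forecast of 2.15 Å for N4-C1 proved 0.07 Å too long, which counts as a hit.

I want a yardstick for those distances. The closed ring has an N3-C6 distance of 1.37 Å at the product end of the path and an N4-C1 distance of 1.36 Å.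

Distances alone leave me short, so I move to bonding. By bond order is meant the Wiberg bond order in the IAO basis, by charge the IAO charge, at B3LYP-D3(BJ)/def2-SVP. The saddle point carries a bond order of 0.24 for N3-C6 at the transition state and a bond order of 0.35 for N4-C1. The bonds that give up order stand at a bond order of 2.52 for C6-C1 and a bond order of 2.10 for N5-N4.

How far has each forming bond come? N3-C6 has covered 20% of the way to its product bond order, and N4-C1 has covered 26% of the way to its product bond order. On average the two forming bonds stand at 23% of their change in bond order. The blind forecast that the transition state would be early holds: the transition state is early.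

I look at the motion across the saddle point as well. N3-C6 makes up 31% of the stretching of the two forming bonds in the imaginary mode, and N4-C1 makes up 69% of the stretching of the two forming bonds in the imaginary mode.

Which orbital pair lies closer? The gap from the HOMO of partner B to the LUMO of partner A at B3LYP-D3(BJ)/def2-SVP, 5.4 eV, is smaller than the gap from the HOMO of partner A to the LUMO of partner B at B3LYP-D3(BJ)/def2-SVP, 7.0 eV.

Now I need energies. The setting, unless another is named: electronic energy, B3LYP-D3(BJ)/def2-TZVP//B3LYP-D3(BJ)/def2-SVP, the gas phase, with a barrier measured from the separated molecules.

I split the climb into its parts. The 19.0 kcal/mol of electronic energy to distort partner A, the 8.3 kcal/mol of electronic energy to distort partner B and the electronic interaction energy of -18.2 kcal/mol between them add up to the barrier of 9.1 kcal/mol in electronic energy above the separated molecules at B3LYP-D3(BJ)/def2-SVP in the gas phase.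

I go to the far end of the step, where the calculation has a -69.1 kcal/mol reaction energy between the separate, relaxed molecules of the two sides, in electronic energy at B3LYP-D3(BJ)/def2-TZVP//B3LYP-D3(BJ)/def2-SVP in the gas phase.

I check the medium next, with acetonitrile and then toluene. The barrier, counted from the separated molecules, rises by 2.0 kcal/mol on the way from the gas phase into the SMD (solvation model based on density) continuum model of acetonitrile, at B3LYP-D3(BJ)/def2-SVP, in electronic energy. The barrier, counted from the separated molecules, moves by 0.8 kcal/mol on the way from the gas phase into the SMD (solvation model based on density) continuum model of toluene, at B3LYP-D3(BJ)/def2-SVP, in electronic energy: the two values count as about the same.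

One question remains: how high is the climb in the gas phase across the methods?

With the saddle point and the minima on both sides kept as optimised at B3LYP-D3(BJ)/def2-SVP, the barrier in electronic energy above the separated molecules in the gas phase comes to 9.1 kcal/mol at B3LYP-D3(BJ)/def2-SVP, 18.8 kcal/mol at M06-2X/def2-TZVP, 12.9 kcal/mol at PBE0-D3(BJ)/def2-TZVP, 15.0 kcal/mol at ωB97X-D/6-311+G(d,p) and 13.4 kcal/mol at B3LYP-D3(BJ)/def2-TZVP. The blind forecast of 26.0 kcal/mol for the barrier in electronic energy above the separated molecules at B3LYP-D3(BJ)/def2-TZVP//B3LYP-D3(BJ)/def2-SVP in the gas phase proved 12.6 kcal/mol too high.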